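`[N-:6]=[N+:1]=[O:3].CC(C)(C)[CH:7]=[CH2:9]>>CC(C)(C)[C@H:7]1[N:6]=[N:1][O:3][CH2:9]1`

`[N-:6]=[N+:1]=[O:3].CC(C)O[CH:7]=[CH2:9]>>CC(C)O[C@@H:7]1[N:6]=[N:1][O:3][CH2:9]1`

Taken from left to right as drawn, each of the two reactions is a 1,3-dipolar cycloaddition of nitrous oxide to an alkene.

Both left-hand sides hold the same nitrous oxide, the chain N6, N1, O3, and both alkenes have the same reacting pair of carbons, C7 double-bonded to the terminal methylene carbon C9. Each left-hand side is two separate molecules. Each right-hand side is one molecule, a five-membered ring running C7, N6, N1, O3, C9 and closing back on C7. That ring has two bonds that the left-hand side does not have: O3-C9 and N6-C7. C9-C7 drops to a single bond. O3-N1 drops to a single bond. One group is changed between the two reactions: the tert-butyl member has a tert-butyl group on C7, joined through its central carbon, and the isopropoxy member has an isopropoxy group on C7, joined through its oxygen. On both sides of each reaction, that group sits directly on C7, an atom whose bonds change.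

A reaction energy is, for both members, the difference between the separate, relaxed molecules of the two sides, left-hand side subtracted from right-hand side; reactants and products keep the structures optimised at B3LYP-D3(BJ)/def2-SVP, at whichever level their energy is computed; which member has the lower, that is the more negative, reaction energy is said only for differences above 1.0 kcal/mol; neither the kind of energy nor the medium changes: each number is an electronic reaction energy in the gas phase.

For the reaction energy at B3LYP/def2-SVP the calculation returns -4.4 kcal/mol for the tert-butyl member and -2.0 kcal/mol for the isopropoxy member; the difference comes to 2.4 kcal/mol, and the lower value belongs to the tert-butyl member.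

The reaction energies at B3LYP-D3(BJ)/def2-SVP are -9.3 kcal/mol (the tert-butyl member) and -5.2 kcal/mol (the isopropoxy member): a difference of 4.1 kcal/mol, and the tert-butyl member lies lower.

On paper, the isopropoxy member's reaction forwards and the tert-butyl member's backwards add up to an exchange, whose energy is the isopropoxy member's reaction energy less the tert-butyl member's.

As the level changes, the tert-butyl member's reaction energy shifts by -4.9 kcal/mol, the isopropoxy member's by -3.2 kcal/mol; with its sign, the difference is +2.4 kcal/mol before and +4.1 kcal/mol after the change, 1.7 kcal/mol apart.

For 245 counted pairs from 216 reactions of the class, a pair's difference changes by a median of 0.5 kcal/mol, against 4.9 kcal/mol for a reaction energy alone, both as sizes; in eight pairs out of ten the change is 0.9 kcal/mol or less; a lower member is named at B3LYP/def2-SVP in 181 pairs; at B3LYP-D3(BJ)/def2-SVP that member stays lower in 165, gives way in none, and the call is too close in 16; this pair is one of the pairs counted for the class.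

On a further pair from this class, carry the difference at B3LYP/def2-SVP over unchanged; eight times out of ten the difference at B3LYP-D3(BJ)/def2-SVP lies within 0.9 kcal/mol of that; the ranking is kept in 165 of 181 ranked pairs; single reaction energies are shifted at least twice as much, 4.9 kcal/mol against 0.5 kcal/mol in the median; the 0.9 kcal/mol reflects how the differences scatter, not how accurate either level is.

For this pair the rule is off by 1.7 kcal/mol, a miss outside the 0.9 kcal/mol that covers eight pairs in ten; and the tert-butyl member keeps the lower reaction energy from B3LYP/def2-SVP to B3LYP-D3(BJ)/def2-SVP.

How often such an estimate holds was counted on some computed cases of the class; for further cases it may hold less often.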